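`C/[C:1](C1CC1)=[S+:5]\[O-:9].C[C:8]#[C:2]Br`

Groups first. C1 carries a methyl group and a cyclopropyl ring and is drawn double-bonded to S5, with the formal positive charge on S5 and the formal negative charge on O9. On the other partner, C8 carries a methyl group, C2 carries the bromine, and C8-C2 is the triple bond. The step as drawn: `C/[C:1](C1CC1)=[S+:5]\[O-:9].C[C:8]#[C:2]Br>>C[C@@:1]1(C2CC2)[S:5][O:9][C:2](Br)=[C:8]1C`.

Reading across the arrow, C1-C8 and O9-C2 are the two new bonds, and C1-S5 drops to a single bond. C8-C2 is drawn triple on the left and double on the right. The product has a five-membered ring of C1, S5, O9, C2 and C8, with the bromine on C2, right beside O9. C1 now holds four different groups: methyl, cyclopropyl, S5 and C8. The formal charges are gone on the right.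

As drawn, from left to right, this step is a 1,3-dipolar cycloaddition of a sulfine (a thiocarbonyl oxide) to an alkyne.

The saddle point and the minima on both sides were optimised at B3LYP-D3(BJ)/def2-SVP, and every other level here is a single point on those structures. How high is the barrier at the level of the geometry? How far does the number differ when the same structures go to another level? In which direction does each shift go, and by how much? How much energy lies between the two sides, and how far does that differ from level to level?

Barriers are counted from the separated molecules; unless something else is named they are given in electronic energy, in the gas phase, at B3LYP-D3(BJ)/def2-SVP.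

Now the shifts, one functional after another and, within a functional, one basis set after another. The basis set stays the same in the first case: going from B3LYP-D3(BJ)/def2-SVP to B3LYP/def2-SVP//B3LYP-D3(BJ)/def2-SVP, in electronic energy in the gas phase, raises the barrier, counted from the separated molecules, by 10.4 kcal/mol. Here the basis set is another one: going from B3LYP-D3(BJ)/def2-SVP to B3LYP-D3(BJ)/def2-TZVP//B3LYP-D3(BJ)/def2-SVP, in electronic energy in the gas phase, raises the barrier, counted from the separated molecules, by 7.4 kcal/mol. A new functional comes in next: going from B3LYP-D3(BJ)/def2-SVP to M06-2X/6-31G(d)//B3LYP-D3(BJ)/def2-SVP, in electronic energy in the gas phase, raises the barrier, counted from the separated molecules, by 2.9 kcal/mol. Then the same functional with another basis set: going from B3LYP-D3(BJ)/def2-SVP to M06-2X/def2-TZVP//B3LYP-D3(BJ)/def2-SVP, in electronic energy in the gas phase, raises the barrier, counted from the separated molecules, by 10.6 kcal/mol. One more functional closes the round: going from B3LYP-D3(BJ)/def2-SVP to PBE0-D3(BJ)/def2-TZVP//B3LYP-D3(BJ)/def2-SVP, in electronic energy in the gas phase, raises the barrier, counted from the separated molecules, by 7.3 kcal/mol.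

Now the barriers themselves, in that same order. The starting point of all those shifts is a barrier of 16.4 kcal/mol in electronic energy above the separated molecules at B3LYP-D3(BJ)/def2-SVP in the gas phase. Next in the order comes a barrier of 26.8 kcal/mol in electronic energy above the separated molecules at B3LYP/def2-SVP//B3LYP-D3(BJ)/def2-SVP in the gas phase. The calculation then arrives at a barrier of 23.8 kcal/mol in electronic energy above the separated molecules at B3LYP-D3(BJ)/def2-TZVP//B3LYP-D3(BJ)/def2-SVP in the gas phase. The pair that shares a functional stands at a barrier of 19.3 kcal/mol in electronic energy above the separated molecules at M06-2X/6-31G(d)//B3LYP-D3(BJ)/def2-SVP in the gas phase and a barrier of 27.0 kcal/mol in electronic energy above the separated molecules at M06-2X/def2-TZVP//B3LYP-D3(BJ)/def2-SVP in the gas phase. The round closes with a barrier of 23.7 kcal/mol in electronic energy above the separated molecules at PBE0-D3(BJ)/def2-TZVP//B3LYP-D3(BJ)/def2-SVP in the gas phase.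

Now the reaction energies, in the same order again. The other end of the path starts with a reaction energy of -61.3 kcal/mol in electronic energy between the separate, relaxed molecules of the two sides at B3LYP-D3(BJ)/def2-SVP in the gas phase. Next in the order comes a reaction energy of -51.3 kcal/mol in electronic energy between the separate, relaxed molecules of the two sides at B3LYP/def2-SVP//B3LYP-D3(BJ)/def2-SVP in the gas phase. Then stands a reaction energy of -43.8 kcal/mol in electronic energy between the separate, relaxed molecules of the two sides at B3LYP-D3(BJ)/def2-TZVP//B3LYP-D3(BJ)/def2-SVP in the gas phase. The pair that shares a functional has a reaction energy of -66.0 kcal/mol in electronic energy between the separate, relaxed molecules of the two sides at M06-2X/6-31G(d)//B3LYP-D3(BJ)/def2-SVP in the gas phase and a reaction energy of -49.8 kcal/mol in electronic energy between the separate, relaxed molecules of the two sides at M06-2X/def2-TZVP//B3LYP-D3(BJ)/def2-SVP in the gas phase. The round closes with a reaction energy of -51.7 kcal/mol in electronic energy between the separate, relaxed molecules of the two sides at PBE0-D3(BJ)/def2-TZVP//B3LYP-D3(BJ)/def2-SVP in the gas phase.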